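I start with what stays put. The pyrazine ring keeps its amino group, its anilino nitrogen and its acylguanidine group on both sides of the step. I write the step out: `NC(N)=NC(=O)c1n[c:6]([Br:1])c([NH:3]c2ccccc2)nc1N.[Cu:4]<-1([N:2]2CCCC2=[O:5])<-[n]2c(cccc2)-c2cccc[n]12>>[Cu:4]<-1([N:2]2CCCC2=[O:5])([Br:1])(<-[n]2c(cccc2)-c2[n]1cccc2)[c:6]1nc(c(N)nc1[NH:3]c1ccccc1)C(=O)N=C(N)N`. The step is the cleavage of an aryl-halogen bond at a neutral copper complex, an oxidative addition. As drawn, Cu4-C6 and Cu4-Br1 form, and C6-Br1 breaks. Both geometries and energies rest on OrbMol v2, a neural network potential. I read the metal first. The ligands of Cu4 at the start include bipyridine and a deprotonated pyrrolidinone. Arrows in the drawing mark ligands that give both electrons of the bond. Then I turn to the aryl partner. Br1 sits on C6, and C6 sits beside a ring nitrogen. The other neighbour of C6 carries the anilino nitrogen, and H3 is on that nitrogen. O5 is the carbonyl oxygen of the pyrrolidinone ring, and N2 is its ring nitrogen. I keep those labels in mind. At the start the two drawn molecules lie together as one complex, and the aryl halide is not yet bound to Cu4 at the start, and its approach is part of the climb. All three points were treated as singlets.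

The forecaster saw the drawing, the kind of step, the method and a note on the starting form, but no number. The forecaster judged the metal fairly electron-rich, with the anionic N2 as the main push behind the insertion and the bipyridine taking up a little density as the metal was drained. It reasoned that the ring nitrogen beside C6 and the carbonyl acylguanidine group across the pyrazine ring brought the C6-Br1 antibonding orbital down, while the anilino nitrogen and the ring amino group gave part of that activation back, leaving C6 good but not exceptional. It expected H3 to form a hydrogen bond to O5 that held the encounter complex together, placed the halide beside the metal and lasted to the saddle point, with little effect on the barrier either way. It reasoned that copper resisted losing its filled shell, which pointed to a substantial barrier. It judged the step uphill, with a crowded product, a loosely held Br1, and new metal-carbon and metal-bromide bonds that only partly repaid the broken C6-Br1 bond. It expected a saddle point fairly late for the metal-carbon contact, with C6-Br1 clearly stretched.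

Now the calculation. OrbMol v2 aims to copy ωB97M-V/def2-TZVPD; a small network trained at that level on similar steps corrected its electronic energies. Zero-point energy is left out of the electronic energies. Energies are gas-phase electronic energy, counted from the starting minimum. The step climbs over a barrier that comes to 20.0 kcal/mol. The barrier starts from one arrangement and conformer of the partners, and a lower one may exist. For the barrier the forecast came to 22.0 kcal/mol, 2.0 kcal/mol too high. The step ends 10.4 kcal/mol above its start, which leaves an activation barrier of 9.6 kcal/mol for the way back. The guess for end minus start, 7.0 kcal/mol, ended up 3.4 kcal/mol too low.

I turn to the geometry and take the new carbon contact first. Cu4-C6 is 2.05 Å in the transition structure and 1.89 Å in the second minimum. On Cu4-C6 at the saddle point the forecaster offered 2.00 Å, which is 0.05 Å too short. And the old bond? C6-Br1 is 1.91 Å in the first minimum, 2.27 Å at the transition state and 2.95 Å in the second minimum. The guess for C6-Br1 in the transition structure, 2.20 Å, lay 0.07 Å too short. Then I follow the halide onto the metal. Cu4-Br1 is 2.39 Å at the transition state and 2.34 Å in the second minimum. Cu4-N2 goes from 1.97 Å at the saddle point to 1.91 Å in the second minimum. I check the angles at the metal. The angle C6-Cu4-Br1 moves from 61° in the transition state to 88° in the second minimum, and the angle N2-Cu4-C6 is 94° in the transition state and 82° in the second minimum. Last, I go back to the two labels I kept in mind. In the first minimum the distance H3···O5 is 2.9 Å, at the saddle point 2.1 Å, in the second minimum 2.0 Å. The guess that this hydrogen bond held the encounter complex together misses for this starting arrangement, as the bond forms only on the way to the saddle point. One nitrogen of the chelating ligand is held only loosely by copper once this step has ended.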